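`[CH2:4]=[CH:8][CH:7]=[CH2:5].N#Cc1cccc([CH:1]=[O:3])c1`

On one partner, the reacting carbon C1 is an aldehyde carbon: it carries one hydrogen, is double-bonded to O3, and sits directly on a benzene ring. That ring bears a cyano group in the meta position relative to C1. The other partner has no substituents at all: a chain of four carbons with two double bonds, whose methylene ends are C4 and C5 and whose inner carbons are C8 and C7. The reaction as drawn is `[CH2:4]=[CH:8][CH:7]=[CH2:5].N#Cc1cccc([CH:1]=[O:3])c1>>N#Cc1cccc([C@H:1]2[CH2:4][CH:8]=[CH:7][CH2:5][O:3]2)c1`.

As drawn, from left to right, this step is a hetero-Diels-Alder reaction of a diene with a heterodienophile.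

What do the drawn structures demand? C1 and C4 are joined in the product, and so are C5 and O3. Two bonds form, C4-C1 and C5-O3, and a six-membered ring containing one oxygen closes. C8-C7 rises to a double bond, while C4-C8 and C7-C5 each drop to a single bond. C1-O3 drops to a single bond as well. The aryl group stays on C1, which is a stereocentre in the product as drawn.

Where was the saddle point found? It was optimised, along with the minima on both sides, at B3LYP-D3(BJ)/def2-SVP. At this saddle point the reacting atoms form a ring of six atoms, and the transition state is endo. Every other level named here is a single point on those geometries.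

Two things remain open. How far does the barrier differ from level to level, and what value does it take at each one? Unless something else is named, barriers are counted from the separated molecules and given in electronic energy, in the gas phase, at B3LYP-D3(BJ)/def2-SVP.

What happens when only the basis set changes, with B3LYP-D3(BJ) kept as it is? In the single-point calculation, from B3LYP-D3(BJ)/def2-SVP to B3LYP-D3(BJ)/def2-TZVP//B3LYP-D3(BJ)/def2-SVP the barrier, counted from the separated molecules, rises by 3.4 kcal/mol; both barriers are in electronic energy in the gas phase.

And when the basis set stays and the change is to PBE0-D3(BJ)/def2-SVP? Here, from B3LYP-D3(BJ)/def2-SVP to PBE0-D3(BJ)/def2-SVP//B3LYP-D3(BJ)/def2-SVP the barrier, counted from the separated molecules, falls by 2.5 kcal/mol; both barriers are in electronic energy in the gas phase.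

What remains is the level that differs in both respects, PBE0-D3(BJ)/def2-TZVP. For this one, from B3LYP-D3(BJ)/def2-SVP to PBE0-D3(BJ)/def2-TZVP//B3LYP-D3(BJ)/def2-SVP the barrier, counted from the separated molecules, moves by 0.1 kcal/mol: the two values count as about the same; both barriers are in electronic energy in the gas phase.

How high, then, is the barrier itself at each of the four? In the calculation, with the saddle point and the minima on both sides kept as optimised at B3LYP-D3(BJ)/def2-SVP, the barrier in electronic energy above the separated molecules in the gas phase comes to 19.2 kcal/mol at B3LYP-D3(BJ)/def2-SVP, 22.6 kcal/mol at B3LYP-D3(BJ)/def2-TZVP, 16.7 kcal/mol at PBE0-D3(BJ)/def2-SVP and 19.1 kcal/mol at PBE0-D3(BJ)/def2-TZVP.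

What about the energy of the whole step, from the separate molecules to the product? The optimised structures give a reaction energy of -23.8 kcal/mol in electronic energy between the separate, relaxed molecules of the two sides at B3LYP-D3(BJ)/def2-SVP in the gas phase. The first single point gives a reaction energy of -17.5 kcal/mol in electronic energy between the separate, relaxed molecules of the two sides at B3LYP-D3(BJ)/def2-TZVP//B3LYP-D3(BJ)/def2-SVP in the gas phase. The next one gives a reaction energy of -32.9 kcal/mol in electronic energy between the separate, relaxed molecules of the two sides at PBE0-D3(BJ)/def2-SVP//B3LYP-D3(BJ)/def2-SVP in the gas phase. The last one gives a reaction energy of -28.2 kcal/mol in electronic energy between the separate, relaxed molecules of the two sides at PBE0-D3(BJ)/def2-TZVP//B3LYP-D3(BJ)/def2-SVP in the gas phase.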